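What do we mean by "the barrier" of this step, when one saddle point can be quoted as several different numbers?

That is a good thing to ask, and the drawing is the place to begin: `C[CH2:9][C:1](=O)[N-:4][Br:5]>>C[CH2:9][N:4]=[C:1]=O.[Br-:5]`. C1 carries the carbonyl oxygen, the ethyl group through its methylene carbon C9, and the nitrogen N4. N4 carries the negative charge and the bromine Br5. Across the arrow, C9-N4 forms, C9-C1 breaks and N4-Br5 breaks, while C1-N4 rises to a double bond. The right side holds a neutral molecule and a bromide ion. As drawn, from left to right, this step is a Hofmann rearrangement of an N-haloamide anion to an isocyanate and a halide ion.

Before any number comes in, let us hear a forecaster who saw the structures alone. The forecaster reasoned that a primary alkyl carbon such as C9 should migrate less readily than a tertiary or aryl group. It reasoned that this should push the barrier up. It argued that the anionic nitrogen should be a strong driver and that bromide should be an excellent leaving group in a polar continuum. For the reaction energy the forecaster pictured an anion with a weak nitrogen-bromine bond going over to a neutral isocyanate and a well-solvated free bromide. It concluded that giving up that bond and a carbon-carbon bond for a strong carbon-nitrogen framework should run downhill.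

Now we need to fix what a number refers to. Barriers are counted from the reactant at its lowest located minimum; unless something else is named they are given in electronic energy, in a conductor-like polarizable continuum model of water, at ωB97M-V/def2-TZVP//B3LYP-D3(BJ)/ma-def2-SVP (with p functions on hydrogen); the geometries were optimised in that medium too. With that settled, the calculation gives a barrier of 18.2 kcal/mol in electronic energy above the reactant at its lowest located minimum at ωB97M-V/def2-TZVP//B3LYP-D3(BJ)/ma-def2-SVP (with p functions on hydrogen) in a conductor-like polarizable continuum model of water. As for the climb itself, the blind forecast of 20.0 kcal/mol for the barrier in electronic energy above the reactant at its lowest located minimum at ωB97M-V/def2-TZVP//B3LYP-D3(BJ)/ma-def2-SVP (with p functions on hydrogen) in a conductor-like polarizable continuum model of water was 1.8 kcal/mol too high, which counts as a hit.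

Keep that figure as your starting point, and we will walk through the kinds of energy one at a time. The first stop brings the vibrations in, with a barrier of 16.4 kcal/mol in electronic energy with zero-point energy above the reactant at its lowest located minimum at ωB97M-V/def2-TZVP//B3LYP-D3(BJ)/ma-def2-SVP (with p functions on hydrogen) in a conductor-like polarizable continuum model of water. Next on the way comes a barrier of 16.7 kcal/mol in enthalpy above the reactant at its lowest located minimum at ωB97M-V/def2-TZVP//B3LYP-D3(BJ)/ma-def2-SVP (with p functions on hydrogen) in a conductor-like polarizable continuum model of water. The free energy of activation is the difference in Gibbs energy between the saddle point and the reactant, the quantity that transition state theory ties to a rate constant. For this step the calculation has a barrier of 15.8 kcal/mol in free energy (harmonic, 1 atm) above the reactant at its lowest located minimum at ωB97M-V/def2-TZVP//B3LYP-D3(BJ)/ma-def2-SVP (with p functions on hydrogen) in a conductor-like polarizable continuum model of water. A different treatment of the soft vibrations brings a barrier of 15.9 kcal/mol in free energy (low modes after Grimme, 1 atm) above the reactant at its lowest located minimum at ωB97M-V/def2-TZVP//B3LYP-D3(BJ)/ma-def2-SVP (with p functions on hydrogen) in a conductor-like polarizable continuum model of water. The standard state comes last, with a barrier of 15.8 kcal/mol in free energy (harmonic, 1 M) above the reactant at its lowest located minimum at ωB97M-V/def2-TZVP//B3LYP-D3(BJ)/ma-def2-SVP (with p functions on hydrogen) in a conductor-like polarizable continuum model of water and a barrier of 15.9 kcal/mol in free energy (low modes after Grimme, 1 M) above the reactant at its lowest located minimum at ωB97M-V/def2-TZVP//B3LYP-D3(BJ)/ma-def2-SVP (with p functions on hydrogen) in a conductor-like polarizable continuum model of water.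

Now let us change the level of theory. Keeping the structures of the saddle point and of the minima on both sides as B3LYP-D3(BJ)/ma-def2-SVP (with p functions on hydrogen) gave them, the barrier in electronic energy above the reactant at its lowest located minimum in a conductor-like polarizable continuum model of water is 15.4 kcal/mol at B3LYP-D3(BJ)/ma-def2-SVP (with p functions on hydrogen), 17.8 kcal/mol at M06-2X/def2-TZVP, 17.0 kcal/mol at PBE0-D3(BJ)/def2-TZVP and 18.2 kcal/mol at ωB97M-V/def2-TZVP.

The medium is the last thing on our list, and there are three shifts to look at. Going from the gas phase to a conductor-like polarizable continuum model of dichloromethane at B3LYP-D3(BJ)/ma-def2-SVP (with p functions on hydrogen), both on the geometries optimised in a conductor-like polarizable continuum model of water, in electronic energy, lowers the barrier, counted from the reactant at its lowest located minimum, by 3.1 kcal/mol. In the next case, going from the gas phase to a conductor-like polarizable continuum model of acetonitrile at B3LYP-D3(BJ)/ma-def2-SVP (with p functions on hydrogen), both on the geometries optimised in a conductor-like polarizable continuum model of water, in electronic energy, lowers the barrier, counted from the reactant at its lowest located minimum, by 3.7 kcal/mol. And in the third, going from the gas phase to a conductor-like polarizable continuum model of water at B3LYP-D3(BJ)/ma-def2-SVP (with p functions on hydrogen), both on the geometries optimised in a conductor-like polarizable continuum model of water, in electronic energy, lowers the barrier, counted from the reactant at its lowest located minimum, by 3.8 kcal/mol.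

That leaves the question of where the step leads. The path has a -43.4 kcal/mol reaction energy in electronic energy between the minima at the two ends of the path at B3LYP-D3(BJ)/ma-def2-SVP (with p functions on hydrogen) in a conductor-like polarizable continuum model of water. It also has a -40.8 kcal/mol reaction energy in electronic energy between the minima at the two ends of the path at ωB97M-V/def2-TZVP//B3LYP-D3(BJ)/ma-def2-SVP (with p functions on hydrogen) in a conductor-like polarizable continuum model of water. The step shows a -38.2 kcal/mol reaction energy in electronic energy between the separate, relaxed molecules of the two sides at ωB97M-V/def2-TZVP//B3LYP-D3(BJ)/ma-def2-SVP (with p functions on hydrogen) in a conductor-like polarizable continuum model of water. The blind forecast of -22.0 kcal/mol for the reaction energy in electronic energy between the separate, relaxed molecules of the two sides at ωB97M-V/def2-TZVP//B3LYP-D3(BJ)/ma-def2-SVP (with p functions on hydrogen) in a conductor-like polarizable continuum model of water was 16.2 kcal/mol too high.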